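What sits at the reacting atoms? In the drawn reaction, `[H]/[N:9]=[C:6](/N)[C:4](C)(N)[OH:7]>>C[C:4]1(N)[NH:9][C:6]1(N)[OH:7]`, C4 of the open-chain reactant carries a methyl group, an amino group and the hydroxyl oxygen O7; its neighbour C6 carries a second amino group and a double bond to N9, and N9 carries one hydrogen. In this step a carbon-nitrogen bond forms, a carbon-oxygen bond forms, a carbon-oxygen bond breaks and a carbon-nitrogen double bond becomes a single bond; the steps of its class, steps that start from one molecule, taken from a public data set and computed anew, all share this pattern of bonds between the same elements. The class takes in which changing bonds share an atom and leaves out all else in a structure; in size the members go up to 9 non-hydrogen atoms.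

Which bonds change between these atoms? The hydroxyl group passes from one carbon to the other: C4-O7 breaks and C6-O7 forms. The nitrogen N9, bonded to C6 alone in the reactant, gains a bond to the other carbon: C4-N9 forms, and C6-N9 drops to a single bond.

What is new in the product? It holds a three-membered ring of C4, C6 and N9. C6 now bears the hydroxyl group and its amino group, C4 its methyl and amino groups, and N9 its hydrogen.

What shape do the changing bonds take at the saddle point? There the reacting atoms form a ring of four atoms.

Counted from the minimum at the reactant end of the path: electronic energies, gas phase, geometries from B3LYP-D3(BJ)/def2-SVP throughout. Between B3LYP-D3(BJ)/def2-SVP and ωB97M-V/def2-TZVP this step's barrier moves by +0.3 kcal/mol: from 56.7 kcal/mol to 57.0 kcal/mol. That move has a median of +0.9 kcal/mol in its class (74 steps computed alike) and runs from -3.3 kcal/mol to +3.1 kcal/mol in eight of ten: this step lies inside that span. A median move of +0.9 kcal/mol is less than the scatter around it: the allowance counts for more than the median; for a next step computed alike expect the barrier at ωB97M-V/def2-TZVP within 4.2 kcal/mol of its barrier at B3LYP-D3(BJ)/def2-SVP plus the class's median: it held in eight of ten or more of these steps. 0.3 kcal/mol is this step's miss with nothing added, 0.6 kcal/mol its miss with the median added (56.7 kcal/mol gives 57.6 kcal/mol, against 57.0 kcal/mol at ωB97M-V/def2-TZVP); the second is within the allowance; here the barrier at B3LYP-D3(BJ)/def2-SVP taken as it is lies nearer than the sum. This step is one of the 74 steps counted.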